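How high is the barrier of the step `CC(=O)[CH:7]=[N+:3]=[N-:1].CC[CH:6]=[C:8](C)C>>CC[C@H:6]1[N:1]=[N:3][C@@H:7](C(C)=O)[C:8]1(C)C`, and how does its number depend on the kind of energy and on the level of theory?

C7 carries an acetyl group and one hydrogen and is bonded to N3, which is bonded to the terminal N1. C6 and C8 are the two carbons of the alkene double bond: C8 carries two methyl groups and C6 carries an ethyl group. The step drawn here, read from left to right, is a 1,3-dipolar cycloaddition of a diazo compound to an alkene. The new bonds C7-C8 and N1-C6 form, while C7-N3 drops to a single bond and C8-C6 drops to a single bond. The product holds a ring of five atoms.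

The forecaster reasoned that the acetyl group would help the diazo compound react with this alkene. The forecaster expected a cost in joining C7 to the carbon with two methyl groups. The forecaster judged that exchanging a carbon-carbon pi bond and the diazo bonding for two sigma bonds would release energy. It thought that lost acetyl-diazo conjugation and the new quaternary ring carbon would temper that gain.

Now the climb itself. Unless something else is named, an energy here is an electronic energy at ωB97M-V/def2-TZVP on geometries from B3LYP-D3(BJ)/def2-SVP in the gas phase and a barrier is counted from the separated molecules. The calculation arrives at a 21.6 kcal/mol barrier in electronic energy above the separated molecules at ωB97M-V/def2-TZVP//B3LYP-D3(BJ)/def2-SVP in the gas phase. The blind forecast of 25.0 kcal/mol for the barrier in electronic energy above the separated molecules at ωB97M-V/def2-TZVP//B3LYP-D3(BJ)/def2-SVP in the gas phase came out 3.4 kcal/mol too high.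

The next kind of energy brings a 23.1 kcal/mol barrier in electronic energy with zero-point energy above the separated molecules at ωB97M-V/def2-TZVP//B3LYP-D3(BJ)/def2-SVP in the gas phase. Enthalpy comes to a 22.3 kcal/mol barrier in enthalpy above the separated molecules at ωB97M-V/def2-TZVP//B3LYP-D3(BJ)/def2-SVP in the gas phase. Free energy brings a 36.9 kcal/mol barrier in free energy (harmonic, 1 atm) above the separated molecules at ωB97M-V/def2-TZVP//B3LYP-D3(BJ)/def2-SVP in the gas phase. The other standard state yields a 35.0 kcal/mol barrier in free energy (harmonic, 1 M) above the separated molecules at ωB97M-V/def2-TZVP//B3LYP-D3(BJ)/def2-SVP in the gas phase. The treatment of low modes after Grimme gives each vibration an entropy between that of a harmonic oscillator and that of a free rotor, closer to the rotor the softer the vibration, while zero-point energy and enthalpy stay harmonic. That treatment yields a 37.2 kcal/mol barrier in free energy (low modes after Grimme, 1 atm) above the separated molecules at ωB97M-V/def2-TZVP//B3LYP-D3(BJ)/def2-SVP in the gas phase and a 35.3 kcal/mol barrier in free energy (low modes after Grimme, 1 M) above the separated molecules at ωB97M-V/def2-TZVP//B3LYP-D3(BJ)/def2-SVP in the gas phase.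

The level of theory is the remaining question. One set of structures, the saddle point and the minima on both sides as optimised at B3LYP-D3(BJ)/def2-SVP, gives a barrier in electronic energy above the separated molecules in the gas phase of 17.1 kcal/mol at B3LYP-D3(BJ)/def2-SVP, 26.9 kcal/mol at B3LYP/6-31G(d), 23.5 kcal/mol at M06-2X/def2-TZVP, 21.0 kcal/mol at ωB97X-D/6-311+G(d,p) and 21.6 kcal/mol at ωB97M-V/def2-TZVP. Set against the geometry's own level, in electronic energy in the gas phase, the change from B3LYP-D3(BJ)/def2-SVP to B3LYP/6-31G(d)//B3LYP-D3(BJ)/def2-SVP raises the barrier, counted from the separated molecules, by 9.8 kcal/mol. Likewise, in electronic energy in the gas phase, the change from B3LYP-D3(BJ)/def2-SVP to M06-2X/def2-TZVP//B3LYP-D3(BJ)/def2-SVP raises the barrier, counted from the separated molecules, by 6.4 kcal/mol. The third comparison runs the same way: in electronic energy in the gas phase, the change from B3LYP-D3(BJ)/def2-SVP to ωB97X-D/6-311+G(d,p)//B3LYP-D3(BJ)/def2-SVP raises the barrier, counted from the separated molecules, by 3.9 kcal/mol.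

Where does the step lead? The path closes with a reaction energy that comes to -24.0 kcal/mol in electronic energy between the minima at the two ends of the path at ωB97M-V/def2-TZVP//B3LYP-D3(BJ)/def2-SVP in the gas phase. The geometry's own level reports a reaction energy that comes to -15.0 kcal/mol in electronic energy between the minima at the two ends of the path at B3LYP-D3(BJ)/def2-SVP in the gas phase. The step also has a reaction energy that comes to -32.4 kcal/mol in electronic energy between the separate, relaxed molecules of the two sides at ωB97M-V/def2-TZVP//B3LYP-D3(BJ)/def2-SVP in the gas phase. The blind forecast of -30.0 kcal/mol for the reaction energy in electronic energy between the separate, relaxed molecules of the two sides at ωB97M-V/def2-TZVP//B3LYP-D3(BJ)/def2-SVP in the gas phase came out 2.4 kcal/mol too high.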